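`COc1ccc2oc([C:1](CS(C)(=O)=O)=[O:5])cc2c1.[FeH2:9]<-1<-2(<-[C-]#[O+])<-[P:3](C(C)C)(C(C)C)CC[NH:8]2CC[P:7]1(C(C)C)C(C)C>>COc1ccc2oc([C@@H:1](CS(C)(=O)=O)[O-:5])cc2c1.[FeH+:9]<-1<-2(<-[NH:8](CC[P:7]1(C(C)C)C(C)C)CC[P:3]2(C(C)C)C(C)C)<-[C-]#[O+]`. A student looks at this step and asks: how much energy does H9a need to go from Fe9 to C1? Behind the energies and structures stands OrbMol v2 (a neural network potential). Start at the methoxy group on the benzene ring of the benzofuran, then cross to the furan ring. At its carbon beside the ring oxygen sits the ketone, C1 bonded to O5, and C1 also carries a methylene bearing a methylsulfonyl group. At the start the two molecules make up a single complex. Step across to the other partner and you land on Fe9. The ligands on Fe9 at the start include carbon monoxide and an amine pincer with two diisopropylphosphino arms. Fe9 also carries the hydrides H9a and H9b. The change drawn is a hydride transfer from iron to a carbonyl carbon, which gives an ion pair. In the drawing C1-H9a forms, and Fe9-H9a breaks. The drawing leaves it out, but at the end H9a is still held by Fe9 as well. The step ends at an ion pair, in which O5 is held by H8 on N8.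

The forecaster had the structures, the type of step, the method and a remark on the start, and no number. The forecaster began at the metal, where H9a and H9b sat opposite each other and each pushed hard on the other, which left H9a loosely held and strongly hydridic even with carbon monoxide pulling some density off the iron. The forecaster judged the ketone a good acceptor, as the sulfonyl group on the neighbouring methylene drew density from C1 and the electron-poor benzofuran position added a little more. H8 was taken to hold O5 by a hydrogen bond from the start, a bond that tightened as charge built on O5, which eased the saddle point and kept the barrier low, though reorienting the bound ketone and separating charge in the gas phase still carried a cost. For the product, the forecaster weighed the charges staying together, with the alkoxide against the amine hydrogen and the sulfonyl group spreading its charge, against a cation that had lost a ligand and a carbonyl double bond given up, and judged that these nearly cancelled, leaving the step slightly downhill. With a reactive hydride and a low barrier, the saddle point was placed early to middling, with C1-H9a still long and Fe9-H9a stretched only modestly beyond its usual length.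

Now for the calculation. OrbMol v2 approximates ωB97M-V/def2-TZVPD; a small network taught at this level on like steps corrected the electronic energies. The complex was taken as a singlet throughout. Barriers count from the starting form, in gas-phase electronic energy. The answer to the question is a climb of 8.2 kcal/mol to the saddle point. The start is one located arrangement of the partners, in one conformer, which need not be the lowest. Counted from the start, the final form is 2.8 kcal/mol higher. That leaves 5.4 kcal/mol for the reverse step. Zero-point energy is not part of the electronic energies, and a hydrogen moves in this step. Only this one step of the cycle was computed. Next comes the geometry, beginning with the hydrogen in transit. At the saddle point C1-H9a measures 1.59 Å, and at the saddle point Fe9-H9a stands at 1.70 Å. Then look at the oxygen and the amine. O5···H8 stands at 2.07 Å at the transition state, and N8-H8 stands at 1.02 Å in the transition state. At the transition state O5-C1 stands at 1.25 Å. Last comes the frame around the metal. Fe9-H9b stands at 1.52 Å in the transition state, and Fe9-N8 is 2.07 Å in the transition state. Fe9-P7 stands at 2.21 Å at the saddle point, and Fe9-P3 stands at 2.22 Å in the transition structure. Bond lengths at the start and the end are left out, as too few were checked.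

Now set the forecast beside these numbers. On the barrier the forecaster named 7.5 kcal/mol, which is 0.7 kcal/mol too low. For end minus start the guess stood at -1.5 kcal/mol, 4.3 kcal/mol too low. For C1-H9a in the transition state the guess came to 1.72 Å, 0.13 Å too long. For Fe9-H9a at the saddle point the forecast came to 1.63 Å, 0.07 Å too short.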